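Bonds to make in `COC(=O)[C:5]#[N+:6][N-:7]C.CCS(=O)(=O)[C:9]#[N:1]>>CCS(=O)(=O)[c:9]1[n:7](C)[n:6][c:5](C(=O)OC)[n:1]1`: C5-N1 and N7-C9. Nothing on the drawn list breaks outright, but other bonds are rewritten. C5-N6 and N1-C9 are drawn triple on the left, and both stand in the ring on the right.

Reading the partners off the drawing. In `C[N-:7][N+:6]#[C:5]C(=O)OC` the chain runs from C5, which carries the ester group, through N6 to N7, which carries a methyl group. N6 has the formal plus and N7 the formal minus. In `CCS(=O)(=O)[C:9]#[N:1]` C9 carries the ethylsulfonyl group and is triple-bonded to N1. The product `CCS(=O)(=O)[c:9]1[n:1][c:5](C(=O)OC)[n:6][n:7]1C` is neutral and has a five-membered ring with three nitrogens. Going round it: C9, N7 with its methyl, N6, C5 with the ester, N1, and back to C9. The sulfonyl group stays on C9.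

As drawn, from left to right, this step is a 1,3-dipolar cycloaddition of a nitrile imine to a nitrile.

Open questions for these notes. How high is the saddle point joining the two molecules? What happens to "the barrier" when the same saddle point is quoted in another kind of energy? Where does the step end?

Convention from here on: barriers are counted from the separated molecules; unless something else is named they are given in electronic energy, in the gas phase, at ωB97M-V/def2-TZVP//B3LYP-D3(BJ)/def2-SVP. The starting figure is a 2.1 kcal/mol barrier in electronic energy above the separated molecules at ωB97M-V/def2-TZVP//B3LYP-D3(BJ)/def2-SVP in the gas phase. Next on the ladder stands a 3.1 kcal/mol barrier in electronic energy with zero-point energy above the separated molecules at ωB97M-V/def2-TZVP//B3LYP-D3(BJ)/def2-SVP in the gas phase. Then comes a 2.8 kcal/mol barrier in enthalpy above the separated molecules at ωB97M-V/def2-TZVP//B3LYP-D3(BJ)/def2-SVP in the gas phase. As a shift, going from electronic energy to enthalpy at B3LYP-D3(BJ)/def2-SVP in the gas phase moves the barrier, counted from the separated molecules, by 0.7 kcal/mol, which counts as about the same.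

Now the big switch of kind. Definition to keep: this activation quantity is the difference between the saddle point and the starting molecules in their standard state, and it is the quantity a rate constant is built on.

The harmonic version comes out as a 16.1 kcal/mol barrier in free energy (harmonic, 1 atm) above the separated molecules at ωB97M-V/def2-TZVP//B3LYP-D3(BJ)/def2-SVP in the gas phase. As a shift, going from electronic energy to free energy (harmonic, 1 atm) at B3LYP-D3(BJ)/def2-SVP in the gas phase raises the barrier, counted from the separated molecules, by 14.0 kcal/mol. Swapping the treatment of the low modes gives a 17.1 kcal/mol barrier in free energy (low modes after Grimme, 1 atm) above the separated molecules at ωB97M-V/def2-TZVP//B3LYP-D3(BJ)/def2-SVP in the gas phase. Written as a shift again, going from electronic energy to free energy (low modes after Grimme, 1 atm) at B3LYP-D3(BJ)/def2-SVP in the gas phase raises the barrier, counted from the separated molecules, by 15.0 kcal/mol.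

The standard state is the last thing to change. The harmonic figure becomes a 14.2 kcal/mol barrier in free energy (harmonic, 1 M) above the separated molecules at ωB97M-V/def2-TZVP//B3LYP-D3(BJ)/def2-SVP in the gas phase. The low-mode figure becomes a 15.2 kcal/mol barrier in free energy (low modes after Grimme, 1 M) above the separated molecules at ωB97M-V/def2-TZVP//B3LYP-D3(BJ)/def2-SVP in the gas phase.

Last question, where the step leads.

The path shows a -85.2 kcal/mol reaction energy in electronic energy between the minima at the two ends of the path at B3LYP-D3(BJ)/def2-SVP in the gas phase.

The step shows a -89.5 kcal/mol reaction energy in electronic energy between the minima at the two ends of the path at ωB97M-V/def2-TZVP//B3LYP-D3(BJ)/def2-SVP in the gas phase.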